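The reaction as drawn, `[CH2:2]=[S+:6][O-:4].COC(=O)[CH:8]=[CH2:7]>>COC(=O)[C@H:8]1[CH2:2][S:6][O:4][CH2:7]1`, has one substituent at its reacting atoms: a methoxycarbonyl group on C8 of the alkene, while C2 and C7 are methylene carbons.

As drawn, from left to right, this step is a 1,3-dipolar cycloaddition of a sulfine (a thiocarbonyl oxide) to an alkene.

In the sulfine `[CH2:2]=[S+:6][O-:4]`, C2 is double-bonded to S6, which bears a formal positive charge, and O4 on S6 bears a formal negative charge. The alkene `[CH2:7]=[CH:8]C(=O)OC` has its double bond between C8 and C7. The product side holds one molecule, `COC(=O)[C@@H:8]1[CH2:7][O:4][S:6][CH2:2]1`, a five-membered ring of C8, C2, S6, O4 and C7. Two bonds form: C2-C8 joins the sulfine's carbon to the ester-bearing alkene carbon, and O4-C7 joins the sulfine's oxygen to the alkene's methylene end. C2-S6 drops to a single bond, and C8-C7 drops to a single bond. S6 and O4 carry no formal charge in the product. C8 is a stereocentre there, drawn with a defined configuration.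

Throughout this class two molecules become one; the level is B3LYP-D3(BJ)/def2-SVP in the gas phase, for geometries and harmonic frequencies too; each reaction energy is the difference between the separate, relaxed molecules of the two sides: what the product side has, less what the reactant side has. The electronic reaction energy of this step, -44.0 kcal/mol, becomes -38.8 kcal/mol with zero-point energy: the correction amounts to +5.2 kcal/mol. Zero-point energy is what vibrations hold even at absolute zero; two molecules end as one, so free motion has turned into further vibrations, and the product side holds more zero-point energy. Leaving the class aside and counting all 22,029 computed steps in which two molecules become one, none larger than 28 non-hydrogen atoms, around a median of +4.5 kcal/mol, four in five of the corrections lie from +3.4 kcal/mol to +5.6 kcal/mol; a step of an unknown class can go by this: add 4.5 kcal/mol to its electronic reaction energy, give or take 1.1 kcal/mol. That count is mostly of cycloadditions, though, and a whole class of any kind can lie outside its margin. +4.7 kcal/mol is the median correction of 512 counted steps of this one class; four in five of them lie from +4.3 kcal/mol to +5.1 kcal/mol; the step told here stands over that range. The reaction energy with zero-point energy of a further step of this class is estimated by its electronic reaction energy plus 4.7 kcal/mol, the margin being 0.4 kcal/mol (how far that range reaches from its median); such a margin covers the correction alone and says nothing of how accurate either reaction energy is. This step by the coarser rule: -39.5 kcal/mol, against -38.8 kcal/mol from the calculation, a gap of 0.7 kcal/mol, inside that rule's margin of 1.1 kcal/mol. By the class's rule the estimate is -44.0 kcal/mol plus 4.7 kcal/mol, or -39.3 kcal/mol: a gap of 0.5 kcal/mol to the computed -38.8 kcal/mol, outside that rule's margin of 0.4 kcal/mol; here the class's rule comes nearer. The def2-SVP basis is too small for the bonds of oxidised sulfur. This step's electronic reaction energy is better taken from ωB97M-V/def2-TZVP, which on the same geometries gives -34.6 kcal/mol.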